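`N#CC[N:1]1[C:2](=[O:5])[C:7](=[O:8])[CH:6]=[C:9]1c1ccccc1`

Which bonds change in the step below, and what margin does its computed barrier leave for a further step of its class?

A cyanomethyl group sits on N1 and a phenyl group on C9 in the reaction `N#CC[N:1]1[C:2](=[O:5])[C:7](=[O:8])[CH:6]=[C:9]1c1ccccc1>>N#CC/[N:1]=[C:9](\c1ccccc1)[CH:6]=[C:7]=[O:8].[C-:2]#[O+:5]`.

As drawn, from left to right, this step is a loss of carbon monoxide from a pyrrole-2,3-dione to an imidoylketene.

The reactant is built on a five-membered ring of N1, C2, C7, C6 and C9. N1 is an amide nitrogen, bonded to the methylene carbon of the cyanomethyl group as well as to C2 and C9. C2 carries O5 as the amide carbonyl, and it is bonded directly to C7, which carries O8 as a ketone carbonyl. C6 bears the one hydrogen of the ring and stands in a double bond to C9, the carbon with the phenyl group.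

Two bonds break, N1-C2 and C2-C7, and both of them belong to C2. This carbon leaves with O5 as carbon monoxide, the small product, and C2-O5 rises to a triple bond. The ring opens to a chain running from N1 through C9 and C6 to C7. N1-C9 rises to a double bond, which makes N1 an imine nitrogen. C6-C9 drops to a single bond. C7-C6 rises to a double bond, and C7 stands in the product between two double bonds, one to C6 and one to O8.

Barriers are heights above the reactant at its lowest located minimum; the barriers told here are electronic energies, all at B3LYP-D3(BJ)/def2-SVP; the structures are the gas-phase ones throughout, and a solvent model is laid on them in single-point calculations.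

From a conductor-like polarizable continuum model of acetonitrile to the SMD (solvation model based on density) continuum model of acetonitrile this step's barrier goes from 48.1 kcal/mol to 50.1 kcal/mol; the shift with the change of model is +2.0 kcal/mol.

Among the steps counted for the class, 245 in all, the shift of the barrier has +1.6 kcal/mol as its median and +1.3 kcal/mol to +1.9 kcal/mol as the span of eight in ten; this step belongs to those counted and lies above that span.

Turning to a further step of this class, add 1.6 kcal/mol to its barrier in the conductor-like model of acetonitrile to estimate the one in the SMD model of acetonitrile, the margin being 0.3 kcal/mol, the farthest that the span runs from its median; no error of a continuum model is in that margin, only the spread of the shift.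

On the present step 48.1 kcal/mol plus 1.6 kcal/mol comes out at 49.7 kcal/mol; the barrier computed in the SMD model of acetonitrile is 50.1 kcal/mol; the gap, 0.4 kcal/mol, lies outside the margin; without the 1.6 kcal/mol of the rule the gap is 2.0 kcal/mol.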